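`c1ccc(O/[CH:3]=[CH:5]/[CH:1]=[CH2:4])cc1.C[C:8]#[C:2]C#N`

A phenoxy group sits on C3 at one end of the diene chain, and C4 at the other end is a bare methylene. Across the triple bond, C8 carries a methyl group and C2 carries a cyano group. The step as drawn is `c1ccc(O/[CH:3]=[CH:5]/[CH:1]=[CH2:4])cc1.C[C:8]#[C:2]C#N>>C[C:8]1=[C:2](C#N)[CH2:4][CH:1]=[CH:5][C@H:3]1Oc1ccccc1`. The step drawn here, read from left to right, is a Diels-Alder reaction with an alkyne as the dienophile. Two bonds form, C4-C2 and C3-C8, and they close a six-membered ring. C4-C1 and C5-C3 each drop to a single bond, C2-C8 drops from a triple to a double bond, and C1-C5 rises to a double bond.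

The forecaster reasoned that the phenoxy group on C3 would raise the diene's highest occupied orbital and gather electron density at C4. It reasoned that the cyano group would make C2 the electrophilic end, so that C4 and C2 should be a well-matched pair, but that premise is mistaken: the cyano group makes the far carbon, C8, the electrophilic end. The forecaster judged an alkyne to be somewhat less reactive than an alkene. It reasoned that phenoxy should be a weaker donor than an alkoxy group, since the oxygen lone pair would be shared with the benzene ring. The forecaster reasoned that the reaction should release a great deal of energy, since two pi bonds would be exchanged for two new sigma bonds. It expected an alkyne to release more than an alkene would.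

The level is ωB97M-V/def2-TZVP//B3LYP-D3(BJ)/def2-SVP in the gas phase, the energies are given in electronic energy and a barrier is counted from the separated molecules, unless something else is named. In the calculation, the climb to the saddle point comes out as a barrier of 21.4 kcal/mol in electronic energy above the separated molecules at ωB97M-V/def2-TZVP//B3LYP-D3(BJ)/def2-SVP in the gas phase. The blind forecast of 22.0 kcal/mol for the barrier in electronic energy above the separated molecules at ωB97M-V/def2-TZVP//B3LYP-D3(BJ)/def2-SVP in the gas phase proved 0.6 kcal/mol too high, which counts as a hit.

Zero-point energy is the vibrational energy that a molecule keeps even at absolute zero. Counting it, the calculation finds a barrier of 22.8 kcal/mol in electronic energy with zero-point energy above the separated molecules at ωB97M-V/def2-TZVP//B3LYP-D3(BJ)/def2-SVP in the gas phase. Enthalpy comes next, with a barrier of 22.1 kcal/mol in enthalpy above the separated molecules at ωB97M-V/def2-TZVP//B3LYP-D3(BJ)/def2-SVP in the gas phase. As a check on that step, at B3LYP-D3(BJ)/def2-SVP in the gas phase, enthalpy in place of electronic energy moves the barrier, counted from the separated molecules, by 0.7 kcal/mol: the two values count as about the same. Moving to free energy, the saddle point stands at a barrier of 35.3 kcal/mol in free energy (harmonic, 1 atm) above the separated molecules at ωB97M-V/def2-TZVP//B3LYP-D3(BJ)/def2-SVP in the gas phase. Treating the low modes after Grimme yields a barrier of 35.8 kcal/mol in free energy (low modes after Grimme, 1 atm) above the separated molecules at ωB97M-V/def2-TZVP//B3LYP-D3(BJ)/def2-SVP in the gas phase. The choice of standard state comes last, and changing it gives a barrier of 33.4 kcal/mol in free energy (harmonic, 1 M) above the separated molecules at ωB97M-V/def2-TZVP//B3LYP-D3(BJ)/def2-SVP in the gas phase. The same change with the Grimme treatment gives a barrier of 34.0 kcal/mol in free energy (low modes after Grimme, 1 M) above the separated molecules at ωB97M-V/def2-TZVP//B3LYP-D3(BJ)/def2-SVP in the gas phase.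

Now to where the step leads. The path ends on a reaction energy that comes to -56.8 kcal/mol in electronic energy between the minima at the two ends of the path at ωB97M-V/def2-TZVP//B3LYP-D3(BJ)/def2-SVP in the gas phase. The same two minima show a reaction energy that comes to -53.1 kcal/mol in electronic energy between the minima at the two ends of the path at B3LYP-D3(BJ)/def2-SVP in the gas phase. The step delivers a reaction energy that comes to -61.0 kcal/mol in electronic energy between the separate, relaxed molecules of the two sides at ωB97M-V/def2-TZVP//B3LYP-D3(BJ)/def2-SVP in the gas phase. The blind forecast of -45.0 kcal/mol for the reaction energy in electronic energy between the separate, relaxed molecules of the two sides at ωB97M-V/def2-TZVP//B3LYP-D3(BJ)/def2-SVP in the gas phase proved 16.0 kcal/mol too high.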